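A: Let us be clear on what the forecaster had: the two drawn structures, the list of bonds that change, and the question. It had no number from any calculation.

B: Then read me the structures.

A: The reactant is `[H]/[N:7]=[C:1](\[C-:9]=[NH2+:5])[CH3:3]`, the product `[C:9](#[C:1][NH:7][CH3:3])[NH2:5]`. In the reactant the methyl carbon C3 is bonded to C1, and C1 carries the imine nitrogen N7 and the formally negative C9, which is joined to the formally positive N5. In the product the methyl group is bonded to N7.

B: So C3-N7 forms and C3-C1 breaks, and C3, C1 and N7 make a ring of three atoms at the saddle point. What did the forecaster make of the climb?

A: The forecaster reasoned that an alkyl group should migrate poorly compared with hydrogen. It thought that the lone pair on nitrogen would give no help to the shift. Against that, the forecaster argued that the negative carbon would push density toward C1 and weaken the bond to the methyl group, and that the growing triple bond would stabilise the bridged arrangement. The forecaster judged that these effects should balance, and its barrier was guessed from that balance.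

B: And the geometry?

A: The forecaster pictured a bridging methyl group bound in part to both centres, and it expected both partial bonds to be stretched. It expected the breaking bond to be the longer of the two, because it thought nitrogen the smaller atom. The forecaster reasoned that a bridged methyl shift should be symmetric in nature, so it expected a central transition state.

B: Now the calculation. Geometry before energy.

A: The saddle point shows lengths of 1.92 Å for C3-N7 and 1.82 Å for C3-C1 at the transition state. The guess that the breaking bond would be the longer of the two does not hold.

B: How strongly is the methyl group bound there? Give me the definitions too.

A: In what comes next, by bond order is meant the Wiberg bond order in the IAO basis, by charge the IAO charge, at B3LYP-D3(BJ)/def2-SVP on the data set's geometries. The calculation gives a bond order of 0.47 for C3-N7 at the transition state and a bond order of 0.50 for C3-C1. On the skeleton it gives a bond order of 1.99 for C1-C9.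

B: And taken as a share of the whole change?

A: On the two bonds to the methyl carbon: on average the two forming and breaking bonds stand at 47% of their change in bond order.

B: Then the energies. Which convention, and whose numbers?

A: The convention is this: unless something else is named, an energy here is an electronic energy at B3LYP-D3/TZVP in the gas phase, and a barrier is counted from the reactant as the data set optimised it on its own. The RGD1 data set reports no path followed from this saddle point at a DFT level; it assigned the saddle point to this reaction with a trained classifier; the energies, at B3LYP-D3/TZVP, are the set's own, and the bond orders and charges are ours, at B3LYP-D3(BJ)/def2-SVP on the set's geometries.

B: How high is the saddle point?

A: The calculation gives a barrier of 80.7 kcal/mol in electronic energy at B3LYP-D3/TZVP in the gas phase (above the reactant as the data set optimised it on its own).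

B: And the two sides against each other?

A: The calculation gives a reaction energy of 2.1 kcal/mol in electronic energy at B3LYP-D3/TZVP in the gas phase (between the molecules of the two sides, each as the data set optimised it on its own). For the back reaction it gives a reverse barrier of 78.6 kcal/mol in electronic energy at B3LYP-D3/TZVP in the gas phase (above the product as the data set optimised it on its own).

B: Go through the verdicts one by one. The barrier?

A: On the barrier: the blind forecast of 32.0 kcal/mol for the barrier in electronic energy at B3LYP-D3/TZVP in the gas phase (above the reactant as the data set optimised it on its own) was 48.7 kcal/mol too low.

B: The forming bond?

A: On C3-N7: the blind forecast of 2.00 Å for C3-N7 at the transition state was 0.08 Å too long, which counts as a hit.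

B: The breaking bond?

A: On C3-C1: the forecast of 2.05 Å for C3-C1 was 0.23 Å too long.

B: And the position of the transition state?

A: On its position: the blind forecast that the transition state would be central holds: this is a central transition state.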